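In `C/[N:8]=[N+:4](\C)[N-:5]C(=O)C(F)(F)F.N#CC[CH:6]=[CH2:3]>>C[N:8]1[N:4](C)[N:5](C(=O)C(F)(F)F)[CH2:3][C@H:6]1CC#N`, the groups on the reacting atoms can be read directly from the drawing. The left-hand molecule, `C/[N:8]=[N+:4](\C)[N-:5]C(=O)C(F)(F)F`, is a chain of three nitrogens, N8, N4 and N5. N8 bears a methyl group and is joined by a double bond to N4, which bears a second methyl group and a formal positive charge. N5 bears the formal negative charge and a trifluoroacetyl group, whose carbonyl carbon stands directly on that nitrogen. The partner, `[CH2:3]=[CH:6]CC#N`, is a terminal alkene: C3 is a methylene end, and C6 carries one hydrogen and a cyanomethyl group.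

The step drawn here, read from left to right, is a 1,3-dipolar cycloaddition of an azimine to an alkene.

The product, `C[N:8]1[C@H:6](CC#N)[CH2:3][N:5](C(=O)C(F)(F)F)[N:4]1C`, is a saturated five-membered ring of three nitrogens and two carbons. Two bonds are new on the product side, N8-C6 and N5-C3. The first of these joins the methyl-bearing end of the nitrogen chain to the alkene carbon with the cyanomethyl group; the second joins the acylated end of the chain to the methylene carbon. N8-N4 drops to a single bond, and C6-C3 drops to a single bond; the drawing shows no pair of atoms coming apart. Neither N4 nor N5 carries a formal charge in the product. C6 is a stereocentre there, drawn with one configuration, and its four substituents are hydrogen, the cyanomethyl group, N8 and C3.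

The comparison is of electronic energies in the gas phase; a reaction energy is the difference between the separate, relaxed molecules of the two sides; only the level of the energy changes: the geometries are those of B3LYP-D3(BJ)/def2-SVP. At B3LYP-D3(BJ)/def2-SVP this step's reaction energy is -46.9 kcal/mol; at B3LYP-D3(BJ)/def2-TZVP it is -35.8 kcal/mol; that is a shift of +11.1 kcal/mol. Within the class, over 232 counted steps, the same change of level shifts the reaction energy by +10.0 kcal/mol in the median, by +8.5 kcal/mol to +11.5 kcal/mol in eight of ten; this step, one of those counted, lies inside that span. For a further step of this class, add 10.0 kcal/mol to the value at B3LYP-D3(BJ)/def2-SVP, and the result estimates its reaction energy at B3LYP-D3(BJ)/def2-TZVP, allowing 1.5 kcal/mol, that span's farthest reach from its median; such a margin covers the move from one level to the other and says nothing of the error left at the second. This step by the rule: -46.9 kcal/mol plus 10.0 kcal/mol comes to -36.9 kcal/mol; the value computed at B3LYP-D3(BJ)/def2-TZVP is -35.8 kcal/mol; the difference, 1.1 kcal/mol, is inside the margin.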